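Take the reaction as drawn and read off what sits on and next to the reacting atoms: `C[C:5]([O:3][CH2:6][C:9](c1ccc(C(F)(F)F)cc1)=[CH2:7])=[S:1]>>C[C:5](=[O:3])[S:1][CH2:7][C:9](c1ccc(C(F)(F)F)cc1)=[CH2:6]`. The step drawn here, read from left to right, is a concerted [3,3] rearrangement of an O-allylic thiono compound to the S-allylic thiolo compound.

What does C5 carry in the reactant? It bears a methyl group, a double bond to the sulfur S1 and a single bond to the oxygen O3. What is O3 bonded to beyond C5? It is bonded to the methylene carbon C6, and C6 is bonded to C9. C9 carries a benzene ring with a trifluoromethyl group para to C9, and it is double-bonded to the terminal methylene carbon C7.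

Which bonds must change? S1-C7 forms and O3-C6 breaks. C5-O3 rises to a double bond and S1-C5 drops to a single bond, leaving C5 as a carbonyl carbon that bears the methyl group and S1. C6-C9 rises to a double bond and C9-C7 drops to a single bond, leaving C6 as the new methylene end of the alkene on C9 and C7 as a methylene carbon bonded to sulfur.

And what do the reacting atoms look like at the saddle point? S1, C5, O3, C6, C9 and C7 form a ring of six atoms there, in a chair shape.

Counted from the reactant at its lowest located minimum: electronic energies, gas phase, geometries from B3LYP-D3(BJ)/def2-SVP throughout. This step's barrier reads 31.4 kcal/mol at B3LYP/def2-SVP and 29.5 kcal/mol at B3LYP-D3(BJ)/def2-SVP, a move by -1.9 kcal/mol. The 201 steps of its class computed alike show -2.2 kcal/mol in the median for that change, eight of ten between -3.5 kcal/mol and -1.0 kcal/mol: this step lies inside that span. Take the barrier at B3LYP/def2-SVP of a next step computed alike and add the median of its class; the barrier at B3LYP-D3(BJ)/def2-SVP should lie within 1.3 kcal/mol of that: it held in eight of ten or more of these steps. Taken as it is, this step's barrier at B3LYP/def2-SVP misses the one at B3LYP-D3(BJ)/def2-SVP by 1.9 kcal/mol; with the median added it reads 29.2 kcal/mol and misses by 0.3 kcal/mol: within the allowance. The 201 steps counted include this step.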